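`NC(=O)/[CH:1]=[CH:9]/[CH:7]=[CH:3]/CCC[CH:6]=[CH2:4]`

The bonds I have to make are C3-C6 and C1-C4, and the step that asks for them is `NC(=O)/[CH:1]=[CH:9]/[CH:7]=[CH:3]/CCC[CH:6]=[CH2:4]>>NC(=O)[C@H:1]1[CH2:4][C@@H:6]2CCC[C@H:3]2[CH:7]=[CH:9]1`. I see no bond that breaks outright. I go through the rest of the drawing, bond by bond. C6-C4 drops to a single bond. C3-C7 drops to a single bond. C9-C1 drops to a single bond. C7-C9 rises to a double bond. The step drawn here, read from left to right, is an intramolecular Diels-Alder reaction.

Now the product. It is drawn with a six-membered ring fused to a five-membered ring. The amide group stays on C1. I have one saddle point to work with, and its shape is trans, with the amide carbonyl group s-cis to the reacting C9-C1 double bond.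

I fix where the structures come from. The saddle point and the minima on both sides were optimised at B3LYP-D3(BJ)/def2-SVP. Every other level here is a single point on those structures. So my questions are plain. How high is the barrier at the geometry's own level? What does the reaction energy come to there? How far do the numbers differ from level to level?

I settle the terms before any number: what follows is electronic energy at B3LYP-D3(BJ)/def2-SVP in the gas phase, with each barrier counted from the reactant at its lowest located minimum, wherever nothing else is named. For the step itself, the calculation gives a 24.1 kcal/mol barrier at B3LYP-D3(BJ)/def2-SVP in the gas phase, in electronic energy, above the reactant at its lowest located minimum. The product end of the path comes with a reaction energy of -28.1 kcal/mol at B3LYP-D3(BJ)/def2-SVP in the gas phase, in electronic energy, between the reactant and the product, each at its lowest located minimum.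

I stay with the same structures and change the basis set. What does B3LYP-D3(BJ)/6-31G(d) make of them? Here the step has a 24.3 kcal/mol barrier at B3LYP-D3(BJ)/6-31G(d)//B3LYP-D3(BJ)/def2-SVP in the gas phase, in electronic energy, above the reactant at its lowest located minimum. For the product I get a reaction energy of -27.7 kcal/mol at B3LYP-D3(BJ)/6-31G(d)//B3LYP-D3(BJ)/def2-SVP in the gas phase, in electronic energy, between the reactant and the product, each at its lowest located minimum. I write down the shift: from B3LYP-D3(BJ)/def2-SVP to B3LYP-D3(BJ)/6-31G(d)//B3LYP-D3(BJ)/def2-SVP the barrier, counted from the reactant at its lowest located minimum, moves by 0.2 kcal/mol: the two values count as about the same; both barriers are in electronic energy in the gas phase.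

Next on my list is B3LYP/def2-SVP. What are its numbers? The step now carries a 30.0 kcal/mol barrier at B3LYP/def2-SVP//B3LYP-D3(BJ)/def2-SVP in the gas phase, in electronic energy, above the reactant at its lowest located minimum. The product end has a reaction energy of -22.7 kcal/mol at B3LYP/def2-SVP//B3LYP-D3(BJ)/def2-SVP in the gas phase, in electronic energy, between the reactant and the product, each at its lowest located minimum. Again I note the shift: from B3LYP-D3(BJ)/def2-SVP to B3LYP/def2-SVP//B3LYP-D3(BJ)/def2-SVP the barrier, counted from the reactant at its lowest located minimum, rises by 5.9 kcal/mol; both barriers are in electronic energy in the gas phase.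

I turn to the other functional, starting with PBE0-D3(BJ)/def2-SVP. The saddle point comes out with a 21.5 kcal/mol barrier at PBE0-D3(BJ)/def2-SVP//B3LYP-D3(BJ)/def2-SVP in the gas phase, in electronic energy, above the reactant at its lowest located minimum. The product side has a reaction energy of -38.9 kcal/mol at PBE0-D3(BJ)/def2-SVP//B3LYP-D3(BJ)/def2-SVP in the gas phase, in electronic energy, between the reactant and the product, each at its lowest located minimum. Once more I take the shift: from B3LYP-D3(BJ)/def2-SVP to PBE0-D3(BJ)/def2-SVP//B3LYP-D3(BJ)/def2-SVP the barrier, counted from the reactant at its lowest located minimum, falls by 2.6 kcal/mol; both barriers are in electronic energy in the gas phase.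

One level remains, PBE0-D3(BJ)/def2-TZVP. What does it give for the same structures? The step has a 23.3 kcal/mol barrier at PBE0-D3(BJ)/def2-TZVP//B3LYP-D3(BJ)/def2-SVP in the gas phase, in electronic energy, above the reactant at its lowest located minimum. The product end comes with a reaction energy of -34.1 kcal/mol at PBE0-D3(BJ)/def2-TZVP//B3LYP-D3(BJ)/def2-SVP in the gas phase, in electronic energy, between the reactant and the product, each at its lowest located minimum. My last entry is the shift: from B3LYP-D3(BJ)/def2-SVP to PBE0-D3(BJ)/def2-TZVP//B3LYP-D3(BJ)/def2-SVP the barrier, counted from the reactant at its lowest located minimum, moves by 0.8 kcal/mol: the two values count as about the same; both barriers are in electronic energy in the gas phase.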